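Groups around the reacting atoms first, all read from the drawing of `C[Si](C)(C)C[C:1]1=[C:7](C)[CH2:9][C:5](=[O:4])[CH2:6]1>>C[Si](C)(C)C[C:1]([C:7](C)=[CH2:9])=[CH2:6].[C-:5]#[O+:4]`. C5 is the carbonyl carbon, double-bonded to O4, and its two ring neighbours are the methylene carbons C6 and C9. Beyond those stand C1 and C7, joined by the ring double bond. C1 carries the trimethylsilylmethyl group and C7 carries a methyl group. The ring of the reactant has five atoms, and the silicon lies outside it.

Now what has to change. C6-C5 and C9-C5 break, so C5 and O4 leave as `[C-]#[O+]` and `[CH2:9]=[C:7](C)[C:1](=[CH2:6])C[Si](C)(C)C` remains. In the same step C6-C1 rises to a double bond, C7-C9 rises to a double bond and C5-O4 rises to a triple bond, while C1-C7 drops to a single bond. The step drawn here, read from left to right, is a cheletropic loss of carbon monoxide from a cyclic ketone to a diene.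

The saddle point and the minima on both sides were optimised at B3LYP-D3(BJ)/def2-SVP. The two other levels are single points on those geometries. Two things are open for me here. How high is the barrier for losing the carbon monoxide? And how far does that number differ from level to level? Barriers are counted from the reactant at its lowest located minimum; unless something else is named they are given in electronic energy, in the gas phase, at B3LYP-D3(BJ)/def2-SVP.

Shifts first, starting with the level that has the other functional and the other basis set. Going from B3LYP-D3(BJ)/def2-SVP to B3LYP/6-31G(d)//B3LYP-D3(BJ)/def2-SVP, in electronic energy in the gas phase, moves the barrier, counted from the reactant at its lowest located minimum, by 0.9 kcal/mol, which counts as about the same. Next, the remaining single-point level, which shares that basis set. Going from B3LYP-D3(BJ)/def2-SVP to B3LYP-D3(BJ)/6-31G(d)//B3LYP-D3(BJ)/def2-SVP, in electronic energy in the gas phase, lowers the barrier, counted from the reactant at its lowest located minimum, by 1.8 kcal/mol.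

Now the barriers themselves, with the geometry's own level in front and the other two in the same order. With the saddle point and the minima on both sides kept as optimised at B3LYP-D3(BJ)/def2-SVP, the barrier in electronic energy above the reactant at its lowest located minimum in the gas phase comes to 55.4 kcal/mol at B3LYP-D3(BJ)/def2-SVP, 56.3 kcal/mol at B3LYP/6-31G(d) and 53.5 kcal/mol at B3LYP-D3(BJ)/6-31G(d).

And the reaction energy of the step, over the same three levels? The calculation arrives at a reaction energy in electronic energy between the separate, relaxed molecules of the two sides at B3LYP-D3(BJ)/def2-SVP in the gas phase that comes to 32.8 kcal/mol. Next in the order stands a reaction energy in electronic energy between the separate, relaxed molecules of the two sides at B3LYP/6-31G(d)//B3LYP-D3(BJ)/def2-SVP in the gas phase that comes to 29.5 kcal/mol. The order closes with a reaction energy in electronic energy between the separate, relaxed molecules of the two sides at B3LYP-D3(BJ)/6-31G(d)//B3LYP-D3(BJ)/def2-SVP in the gas phase that comes to 32.4 kcal/mol. Outside that comparison, ωB97M-V/def2-TZVP, which benchmarks usually find more accurate, gives this step a reaction energy of +27.4 kcal/mol on the same geometries.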